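`CC[CH:5]=[N+:1]=[N-:9].COC[C:6]#[C:2]C`

Let us draw the ring of five atoms in which the bonds change: C5, N1, N9, C6 and C2, and back to C5. Three of these atoms, C5, N1 and N9, belong to one partner, and the other two, C6 and C2, belong to the other. Here is the reaction as drawn: `CC[CH:5]=[N+:1]=[N-:9].COC[C:6]#[C:2]C>>CC[C@H:5]1[N:1]=[N:9][C:6](COC)=[C:2]1C`. As drawn, from left to right, this step is a 1,3-dipolar cycloaddition of a diazo compound to an alkyne.

On the left, C5 carries an ethyl group and one hydrogen and is joined to N1, with N9 at the end of the chain. In the alkyne, C6 carries the methoxymethyl group and C2 carries a methyl group. The drawn product is a five-membered ring with two adjacent nitrogens. In that ring C5 is joined to N1, N1 to N9, N9 to C6, C6 to C2 and C2 to C5. C5 is a stereocentre there, with its ethyl group and its hydrogen, while C6 keeps the methoxymethyl group and C2 keeps the methyl group.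

Reading the labels, two new bonds form: C5-C2 and N9-C6. As drawn, C5-N1 drops to a single bond, and C2-C6 goes from a triple to a double bond. N1-N9 is drawn double on both sides.

What is open is how the path runs from the left of the board to the right, and for that we need our terms written up. What follows is electronic energy at B3LYP-D3(BJ)/def2-SVP in the gas phase, with each barrier counted from the complex of the two partners, wherever nothing else is named. Bond orders are Wiberg bond orders in the IAO basis.

Where along the path does the transition state lie? 31% of the stretch of the path in which the bonds change lies before the transition state. At that point we look at the atoms C5 and C2, and at N9 and C6. In the calculation, once 31% of the stretch of the path in which the bonds change lies behind, the electronic energy at B3LYP-D3(BJ)/def2-SVP in the gas phase has come to 16.5 kcal/mol above the complex of the two partners; C5-C2 measures 2.26 Å (bond order 0.29), N9-C6 measures 2.34 Å (0.23).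

How high is the climb to that point? The calculation gives a 16.5 kcal/mol barrier above the complex of the two partners, in electronic energy at B3LYP-D3(BJ)/def2-SVP in the gas phase. Beside it stands an 18.4 kcal/mol barrier above the complex of the two partners, in electronic energy at ωB97M-V/def2-TZVP//B3LYP-D3(BJ)/def2-SVP in the gas phase.

How far have the two forming bonds come there? At the transition state the two forming bonds stand, on average, at 25% of their change in bond order; under 40% counts as early and over 60% as late, so it is early; the per cent of the stretch measures something else, the place on the way. Along the path the bonds change in one stage.

We move on now to the right of the saddle on the board, to C5-C2 and N9-C6 once more. Along the computed path, once 99% of the stretch of the path in which the bonds change lies behind, the electronic energy at B3LYP-D3(BJ)/def2-SVP in the gas phase has come to 36.9 kcal/mol below the complex of the two partners; C5-C2 measures 1.55 Å (bond order 0.98), N9-C6 measures 1.53 Å (1.00). From the point at 99% of that stretch the energy has 15.2 kcal/mol yet to fall to the minimum at the product end of the path. For the step as a whole we have a reaction energy that comes to -52.1 kcal/mol between the minima at the two ends of the path, in electronic energy at B3LYP-D3(BJ)/def2-SVP in the gas phase.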